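I start with what is drawn. The methylsulfonyl member reacts as `CS(=O)(=O)[C:8]([CH:6]=[CH2:2])=[CH2:7].CC/[CH:9]=[N:3]/C>>CC[C@H:9]1[CH2:7][C:8](S(C)(=O)=O)=[CH:6][CH2:2][N:3]1C`, and the bromo member reacts as `Br[C:8]([CH:6]=[CH2:2])=[CH2:7].CC/[CH:9]=[N:3]/C>>CC[C@@H:9]1[CH2:7][C:8](Br)=[CH:6][CH2:2][N:3]1C`. C7, C8, C6 and C2 make up the diene chain. C9 and N3 are the imine pair. C9 carries an ethyl group and N3 carries a methyl group. Two bonds form, C7-C9 and C2-N3. C7-C8 drops to a single bond, and so does C6-C2. C9-N3 drops to a single bond too. C8-C6 rises to a double bond. I count the product ring: N3, C2, C6, C8, C7, C9. Six atoms.

I change one thing, the group on C8. That group is either methylsulfonyl or bromo. C8 stands on neither new bond. It sits right next to C7, one end of the new bond C7-C9.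

The forecaster reasoned that a diene rich in electrons should react more readily with this imine. It judged that a bromine atom would pull only weakly on the diene. A methylsulfonyl group would pull strongly and should raise the barrier. Its oxygens would also add repulsion beside C7. The forecaster concluded that the bromo member would have the lower barrier. It guessed a size for that gap as well.

Unless something else is named, barriers are counted from the separated molecules and given in electronic energy, in the gas phase, at ωB97M-V/def2-TZVP//B3LYP-D3(BJ)/def2-SVP. The blind forecast that the bromo member would have the lower barrier does not hold: the barrier in electronic energy above the separated molecules at ωB97M-V/def2-TZVP//B3LYP-D3(BJ)/def2-SVP in the gas phase for the bromo member, 22.7 kcal/mol, is higher than that for the methylsulfonyl member, 19.8 kcal/mol. On the size of the gap, the blind forecast of 3.0 kcal/mol for the gap by which the bromo member would lie below the other, both barriers taken in electronic energy above the separated molecules at ωB97M-V/def2-TZVP//B3LYP-D3(BJ)/def2-SVP in the gas phase, came out 5.9 kcal/mol too large. In the calculation, the barrier in electronic energy above the separated molecules at ωB97M-V/def2-TZVP//B3LYP-D3(BJ)/def2-SVP in the gas phase of the methylsulfonyl member lies 2.9 kcal/mol below that of the bromo member.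

Now the two transition states, one member at a time. Bond orders are Wiberg bond orders in the IAO basis and charges are IAO charges, at B3LYP-D3(BJ)/def2-SVP. The group stands next to C7. The bond I ask about now is C7-C9, and I set it against C2-N3. At the transition state of the methylsulfonyl member, C7-C9 is less advanced than C2-N3. At the transition state of the bromo member, C7-C9 is less advanced than C2-N3.

What sits on C7 itself, the atom beside the group? The calculation shows C7 with a charge of -0.33 e at the transition state of the methylsulfonyl member, beside C7 with a charge of -0.35 e at the transition state of the bromo member.

I check the remaining atoms and the balance of the two new bonds. The two members are about the same in the mean share of their change in bond order that the two forming bonds have made, the charge on C2, the charge on C9, the charge on N3 and the synchronicity, all at the transition state.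

Where on the path does each transition state stand? The transition state is early in both members.

Where does the step end? The reaction energy in electronic energy between the separate, relaxed molecules of the two sides at ωB97M-V/def2-TZVP//B3LYP-D3(BJ)/def2-SVP in the gas phase for the bromo member, -34.0 kcal/mol, is higher than that for the methylsulfonyl member, -36.7 kcal/mol.

One more pair of barriers goes beside the first: the barrier in electronic energy above the separated molecules at B3LYP-D3(BJ)/def2-SVP in the gas phase for the methylsulfonyl member, 13.0 kcal/mol, is lower than that for the bromo member, 16.9 kcal/mol.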